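`c1cc([CH:9]=[CH2:7])cs1.Fc1c(F)c(F)c([C:1](=[O:4])[O:3][OH:8])c(F)c1F`

I start at C9. It carries a hydrogen and a five-membered ring with sulfur in it, and it is doubly bonded to C7, a methylene end. Now the other partner. O8 carries H8 and is bonded to O3. O3 is bonded to C1. C1 carries the carbonyl oxygen O4 and a benzene ring with five fluorines on it.

I write the step down: `c1cc([CH:9]=[CH2:7])cs1.Fc1c(F)c(F)c([C:1](=[O:4])[O:3][OH:8])c(F)c1F>>c1cc([C@@H:9]2[CH2:7][O:8]2)cs1.Fc1c(F)c(F)c([C:1]([OH:4])=[O:3])c(F)c1F`.

The step drawn here, read from left to right, is an epoxidation of an alkene by a peracid (the Prilezhaev reaction).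

I count the changes. Three bonds form, two break. C7-O8 and C9-O8 form, so O8 ends up bridging C7 and C9 in a three-membered ring. O8-O3 breaks. O8-H8 breaks and H8-O4 forms. C7-C9 drops to a single bond. C1-O4 drops to a single bond, and O3-C1 gains double-bond character.

Next I fix the structures. The saddle point and the minima on both sides were optimised at B3LYP-D3(BJ)/def2-SVP in gas phase. Every other level is a single point on those structures. Two questions stay open for me. How high does this saddle point stand above the separated molecules? How far does that number differ from level to level?

I settle the convention now. Energies are given in electronic energy at B3LYP-D3(BJ)/def2-SVP in the gas phase, unless something else is named, and a barrier is counted from the separated molecules.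

I take the shifts first, and I begin by swapping the basis set alone. From B3LYP-D3(BJ)/def2-SVP to B3LYP-D3(BJ)/6-31G(d)//B3LYP-D3(BJ)/def2-SVP the barrier, counted from the separated molecules, falls by 1.7 kcal/mol; both barriers are in electronic energy in the gas phase.

Now I change the functional and the basis set at once: from B3LYP-D3(BJ)/def2-SVP to PBE0-D3(BJ)/def2-TZVP//B3LYP-D3(BJ)/def2-SVP the barrier, counted from the separated molecules, rises by 4.1 kcal/mol; both barriers are in electronic energy in the gas phase.

One functional remains, on that same basis set: from B3LYP-D3(BJ)/def2-SVP to ωB97M-V/def2-TZVP//B3LYP-D3(BJ)/def2-SVP the barrier, counted from the separated molecules, rises by 11.2 kcal/mol; both barriers are in electronic energy in the gas phase.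

Now I want the barriers themselves, in the same order. The geometry's own level has a barrier of 8.6 kcal/mol at B3LYP-D3(BJ)/def2-SVP in the gas phase, in electronic energy, above the separated molecules. The first single point comes to a barrier of 6.9 kcal/mol at B3LYP-D3(BJ)/6-31G(d)//B3LYP-D3(BJ)/def2-SVP in the gas phase, in electronic energy, above the separated molecules. The second stands at a barrier of 12.7 kcal/mol at PBE0-D3(BJ)/def2-TZVP//B3LYP-D3(BJ)/def2-SVP in the gas phase, in electronic energy, above the separated molecules. For the third I write down a barrier of 19.8 kcal/mol at ωB97M-V/def2-TZVP//B3LYP-D3(BJ)/def2-SVP in the gas phase, in electronic energy, above the separated molecules.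

One thing is left: the two ends of the step, level by level. I begin again with the geometry's own level, which has a -46.5 kcal/mol reaction energy at B3LYP-D3(BJ)/def2-SVP in the gas phase, in electronic energy, between the separate, relaxed molecules of the two sides. The first single point comes to a -45.0 kcal/mol reaction energy at B3LYP-D3(BJ)/6-31G(d)//B3LYP-D3(BJ)/def2-SVP in the gas phase, in electronic energy, between the separate, relaxed molecules of the two sides. The second stands at a -49.3 kcal/mol reaction energy at PBE0-D3(BJ)/def2-TZVP//B3LYP-D3(BJ)/def2-SVP in the gas phase, in electronic energy, between the separate, relaxed molecules of the two sides. For the third I write down a -49.1 kcal/mol reaction energy at ωB97M-V/def2-TZVP//B3LYP-D3(BJ)/def2-SVP in the gas phase, in electronic energy, between the separate, relaxed molecules of the two sides.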